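What barrier does the step `[CH2:7]=[O+:2][O-:4].CC[C:8](C=O)=[CH2:9]>>CC[C@@:8]1(C=O)[CH2:7][O:2][O:4][CH2:9]1` have, and by how much does that barrier differ from one surrounding to another?

The answer starts with the drawn structures. The partner `[CH2:7]=[O+:2][O-:4]` is a chain of three heavy atoms. Its methylene end, C7, carries two hydrogens and is doubly bonded to the middle oxygen O2, which bears the formal positive charge. The terminal oxygen O4 is singly bonded to O2 and bears the formal negative charge. Neither end of this chain has a substituent.

The partner `[CH2:9]=[C:8](C=O)CC` is an alkene with two distinct ends. C9 is an unsubstituted methylene end with two hydrogens. C8 carries an ethyl group and an aldehyde group, and it has no hydrogen. The aldehyde group therefore sits directly on a reacting carbon, and so does the ethyl group.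

Each partner offers two reacting ends, C7 and O4 on one side and C8 and C9 on the other. The drawn product `CC[C:8]1(C=O)[CH2:7][O:2][O:4][CH2:9]1` shows how they pair up: C7 meets the substituted carbon C8, and O4 meets the methylene carbon C9. Thus C7-C8 forms and O4-C9 forms in the same step. C7-O2 drops to a single bond, and C8-C9 drops to a single bond. The two oxygens stay bonded to each other, and the formal charges on O2 and O4 are gone in the product as drawn. That product is a five-membered ring of three carbons and two adjacent oxygens, and its substituted ring carbon holds the ethyl and aldehyde groups, both unchanged from the alkene. The transition state of this step has the endo shape, with the aldehyde carbonyl group s-trans to the reacting C8-C9 double bond.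

Energies are electronic, at B3LYP-D3(BJ)/def2-SVP; the barrier is counted from the complex of the two partners; each number in a solvent rests on single points at the gas-phase geometries and is set against the gas phase; 0.5 kcal/mol or less counts as about the same. For the step that joins C7 to C8 and O4 to C9, the calculation finds a barrier of 0.3 kcal/mol in the gas phase. In the conductor-like model acetonitrile raises the barrier by 0.4 kcal/mol and toluene raises it by 0.2 kcal/mol: both count as about the same as in the gas phase. In SMD acetonitrile raises the barrier by 0.3 kcal/mol and toluene raises it by 0.1 kcal/mol: both count as about the same as in the gas phase. Which of the two continuum models is used, the conductor-like one or SMD, moves the barrier by no more than 0.5 kcal/mol for either solvent. The charges are IAO charges. The labelled atoms as drawn are C7, O2 and O4 of `[CH2:7]=[O+:2][O-:4]` and C8 and C9 of `[CH2:9]=[C:8](C=O)CC`; at them C7-C8 and O4-C9 form as new bonds, while C7-O2 and C8-C9 each drop to a single bond. At the transition state the labelled atoms bear about as much charge, signs aside, as at the reactant end of the path. Take 100 steps computed alike whose labelled atoms bear about as much charge, signs aside, at the transition state: acetonitrile in the conductor-like model lowers the barrier in 51 of them, leaves it about the same in 33 and raises it in 16; this step is among the 33 with about the same barrier; in SMD acetonitrile leaves this step's barrier about the same.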